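Question: how high is the barrier of the step that joins `[O:2]=[C:1]=CF` and `CC[C:5](C)=[C:9]=O`, and how does that number move with level of theory and medium?

In `[O:2]=[C:1]=CF`, a fluorine sits on the carbon next to C1, and C1 carries O2. In `CC[C:5](C)=[C:9]=O`, C5 carries a methyl group and an ethyl group, and C9 next to it carries the second oxygen. Bonds C5-C1 and C9-O2 form, while C5-C9 and C1-O2 each drop to a single bond. The product `CC[C@@]1(C)C(=O)O/C1=C\F` holds a four-membered ring. As drawn, from left to right, this step is a [2+2] cycloaddition of two ketenes to a 4-alkylidene beta-lactone (the diketene type).

The forecaster reasoned that the two alkyl groups would push electron density toward C5 and that the fluorine would make C1 a good electrophile. It expected this polarization to lower the barrier. The forecaster thought the methyl and ethyl groups at the new quaternary centre would raise it somewhat. For the reaction energy, the exchange of two cumulene pi bonds for two sigma bonds was expected to be strongly favourable. The forecaster expected the four-membered ring with its exocyclic double bond to take back part of that gain. The lactone carbonyl and the fluorovinyl ether fragment should recover some stability, and the net step should be downhill.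

For the energies that come next, the level is ωB97M-V/def2-TZVP//B3LYP-D3(BJ)/def2-SVP in the gas phase and the energies are given in electronic energy, unless something else is named; a barrier is counted from the separated molecules. The calculation finds a 5.8 kcal/mol barrier in electronic energy above the separated molecules at ωB97M-V/def2-TZVP//B3LYP-D3(BJ)/def2-SVP in the gas phase. The blind forecast of 23.0 kcal/mol for the barrier in electronic energy above the separated molecules at ωB97M-V/def2-TZVP//B3LYP-D3(BJ)/def2-SVP in the gas phase came out 17.2 kcal/mol too high. Across the whole step, the result is a reaction energy in electronic energy between the separate, relaxed molecules of the two sides at ωB97M-V/def2-TZVP//B3LYP-D3(BJ)/def2-SVP in the gas phase that comes to -44.6 kcal/mol. The blind forecast of -24.0 kcal/mol for the reaction energy in electronic energy between the separate, relaxed molecules of the two sides at ωB97M-V/def2-TZVP//B3LYP-D3(BJ)/def2-SVP in the gas phase came out 20.6 kcal/mol too high.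

Now the level of theory. The barrier in electronic energy above the separated molecules in the gas phase, always with the saddle point and the minima on both sides as optimised at B3LYP-D3(BJ)/def2-SVP, comes to 5.1 kcal/mol at B3LYP-D3(BJ)/def2-SVP, 4.0 kcal/mol at B3LYP-D3(BJ)/6-31G(d), 5.8 kcal/mol at M06-2X/6-31G(d), 6.6 kcal/mol at M06-2X/def2-TZVP and 5.8 kcal/mol at ωB97M-V/def2-TZVP. Three of these levels can be set against the level of the geometry. In electronic energy in the gas phase, the change from B3LYP-D3(BJ)/def2-SVP to B3LYP-D3(BJ)/6-31G(d)//B3LYP-D3(BJ)/def2-SVP lowers the barrier, counted from the separated molecules, by 1.1 kcal/mol. Next, in electronic energy in the gas phase, the change from B3LYP-D3(BJ)/def2-SVP to M06-2X/6-31G(d)//B3LYP-D3(BJ)/def2-SVP moves the barrier, counted from the separated molecules, by 0.8 kcal/mol, which counts as about the same. Finally, in electronic energy in the gas phase, the change from B3LYP-D3(BJ)/def2-SVP to M06-2X/def2-TZVP//B3LYP-D3(BJ)/def2-SVP raises the barrier, counted from the separated molecules, by 1.5 kcal/mol.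

Two solvents, each with two continuum models, remain. Going from the gas phase to a conductor-like polarizable continuum model of acetonitrile at B3LYP-D3(BJ)/def2-SVP, in electronic energy, lowers the barrier, counted from the separated molecules, by 7.9 kcal/mol, and going from the gas phase to the SMD (solvation model based on density) continuum model of acetonitrile at B3LYP-D3(BJ)/def2-SVP, in electronic energy, lowers the barrier, counted from the separated molecules, by 7.7 kcal/mol. For the second solvent, going from the gas phase to a conductor-like polarizable continuum model of toluene at B3LYP-D3(BJ)/def2-SVP, in electronic energy, lowers the barrier, counted from the separated molecules, by 4.1 kcal/mol, and going from the gas phase to the SMD (solvation model based on density) continuum model of toluene at B3LYP-D3(BJ)/def2-SVP, in electronic energy, lowers the barrier, counted from the separated molecules, by 3.0 kcal/mol.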